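`N#CCCC[O:11][c:5]1ccc[cH:3][c:10]1-[c:4]1[cH:6]n[nH][c:8]1-[c:2]1c(O)cc(O)c(Cl)[cH:7]1`

The part that moves is the bond C10-C4, which joins a benzene ring, carrying an ether chain that ends in a nitrile group through O11 on C5, to C4 of a five-membered pyrazole ring. A chlorinated dihydroxyphenyl ring sits on C8 of the pyrazole.

`N#CCCC[O:11][c:5]1ccc[cH:3][c:10]1-[c:4]1[cH:6]n[nH][c:8]1-[c:2]1c(O)cc(O)c(Cl)[cH:7]1`

The motion is a turn about the single bond between two aromatic rings, through the point where they lie in one plane. Of the four atoms beside the axis, C8 bears an aryl ring, C6 bears a hydrogen, C5 bears an ether oxygen and C3 bears a hydrogen.

The forecaster began from the five-membered ring, whose wide exterior angles splay its neighbours apart and leave the turn milder than in a comparable biphenyl. In the flat form it saw O11 on C5 meeting the small H6 on C6, a contact only slightly repulsive and perhaps partly offset by a weak attraction between that polarised hydrogen and the oxygen. It judged the opposite side the dominant one, with H3 on C3 driven toward the bulky ring on C8, and specifically toward its ipso carbon C2. That ring, it reasoned, can turn almost perpendicular to the pyrazole and present only its flat face, relieving much of the clash at the cost of conjugation and some in-plane bending. At the start it pictured the benzene ring strongly twisted beside the neighbouring aryl ring, allowing partial face-to-face contact and perhaps a hydrogen bond from the ortho hydroxyl to O11 or to the pi cloud of the benzene ring. Losing those contacts in the flat form, it argued, adds to the barrier, while regained conjugation between the rings subtracts a little. Weighing these effects, it settled on a moderate barrier and a wide starting twist.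

The calculation then followed the turn from start to finish. Gas phase and electronic energy hold throughout, and the start of the turn is the zero. OrbMol v2, a neural network potential taught on ωB97M-V/def2-TZVPD results, gave the structures and energies; only one starting conformer was followed. The path passes through a saddle point 4.1 kcal/mol above the start. The step ends 2.2 kcal/mol above where it began. The profile also holds a barrier of 1.9 kcal/mol for the way back.

At the top C5 faces C6 and C3 faces C8. Only this passage was computed, not the one that brings C5 past C8. The twist about C10-C4 moves from about 45° through 10° at the top to about 50°. The torsion C5-C10-C4-C8 is -168° at the top. C10-C4 goes from 1.47 Å at the outset to 1.48 Å at the top and to 1.47 Å at the finish. Take first the edge carrying C5 and C6: the nearest approach on that side is O11···H6 at 2.25 Å. Then comes the edge carrying C3 and C8: the nearest approach on that side is H3···C2 at 2.39 Å. C8-C2 turns as well on the way.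

On the barrier the forecaster said 7.0 kcal/mol, which is 2.9 kcal/mol too high. On the twist at the start the forecaster said 58°, which is about 13° too wide.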